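At the reactant end of the path stand two partners that share no bond, and the step under discussion runs `[CH:5]#[N+:9][NH-:4].COc1ccc(S(=O)(=O)[C:3]#[N:2])cc1>>COc1ccc(S(=O)(=O)[c:3]2[nH:4][n:9][cH:5][n:2]2)cc1`. As drawn, from left to right, this step is a 1,3-dipolar cycloaddition of a nitrile imine to a nitrile.

One partner is a chain of three heavy atoms. C5 carries one hydrogen and is drawn with a triple bond to N9; N9 bears a formal positive charge and is joined by a single bond to N4, which carries one hydrogen and a formal negative charge. The other partner has a sulfonyl group on a benzene ring, with a methoxy group at the opposite ring position. The sulfur of that group is bonded to C3, and C3 is drawn with a triple bond to N2.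

In the drawn product, C3, N4, N9, C5 and N2 make up one ring of five atoms. Two bonds form, C5-N2 and N4-C3. C5-N9 and N2-C3, both drawn triple at the reactant end, stand as ring bonds of the drawn product, and N9-N4 is a ring bond as well. The sulfur stays bonded to C3, and the methoxy group and the benzene ring appear alike on both sides. The drawing leaves open how high the path climbs and where along it the transition state stands.

Barriers are counted from the complex of the two partners; unless something else is named they are given in electronic energy, in the gas phase, at B3LYP-D3(BJ)/def2-SVP. The charges are IAO charges and the bond orders are of Wiberg's kind, in the IAO basis.

How far apart are C5 and N2, and N4 and C3, at a point on the climb, and what is the energy there? In the calculation, 24% into the stretch of the path in which the bonds change, the electronic energy at B3LYP-D3(BJ)/def2-SVP in the gas phase stands at 7.5 kcal/mol above the complex of the two partners; C5-N2 is 2.49 Å long (bond order 0.14), N4-C3 is 2.18 Å long (0.22).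

Where does the transition state lie? On the computed path, the transition state comes at 32% of the stretch of the path in which the bonds change. How high is it? The calculation gives an 8.0 kcal/mol barrier in electronic energy above the complex of the two partners at B3LYP-D3(BJ)/def2-SVP in the gas phase. Beside it stands an 8.6 kcal/mol barrier in electronic energy above the complex of the two partners at ωB97M-V/def2-TZVP//B3LYP-D3(BJ)/def2-SVP in the gas phase.

How far have the bond changes come at the transition state? Judged by how far the bond changes have come at the transition state, 19% on average (under 40% early, over 60% late), the transition state is early; the per cent of the stretch says where it lies on the way, which is another measure. Along the path the bonds change in one stage.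

The atoms to look at next are again C5 with N2 and N4 with C3. In the optimised path, 48% into the stretch of the path in which the bonds change, the electronic energy at B3LYP-D3(BJ)/def2-SVP in the gas phase stands at 3.5 kcal/mol above the complex of the two partners; C5-N2 is 2.20 Å long (bond order 0.41), N4-C3 is 1.87 Å long (0.54). The point at 48% of that stretch is not the path's end: its energy stands 86.3 kcal/mol above the minimum at the product end of the path. Over the whole path the calculation finds a reaction energy in electronic energy between the minima at the two ends of the path at B3LYP-D3(BJ)/def2-SVP in the gas phase that comes to -82.8 kcal/mol.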